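`C1CC1[C:3]#[N+:7][O-:6].Cl[CH:4]=[CH2:9]`

Start with the ring of five atoms in which the bonds change: C3, N7, O6, C9 and C4. You find all five, with their labels, in the reaction as drawn: `C1CC1[C:3]#[N+:7][O-:6].Cl[CH:4]=[CH2:9]>>Cl[C@@H:4]1[C:3](C2CC2)=[N:7][O:6][CH2:9]1`. The step drawn here, read from left to right, is a 1,3-dipolar cycloaddition of a nitrile oxide to an alkene.

Take the left side one partner at a time. In `[O-:6][N+:7]#[C:3]C1CC1`, C3 carries the cyclopropyl group and is joined by a triple bond to N7. N7 bears the positive formal charge and is joined to O6, which bears the negative one. In `[CH2:9]=[CH:4]Cl`, C4 carries the chlorine, C9 is the methylene end, and a double bond joins the two.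

Now the right side. The structure `Cl[C@H:4]1[CH2:9][O:6][N:7]=[C:3]1C1CC1` holds a five-membered ring with one oxygen and one nitrogen in it, and it carries no formal charges. Read that ring round and you go from C3 to N7, from N7 to O6, from O6 to C9, from C9 to C4, and from C4 back to C3. The chlorine stays on C4, and the cyclopropyl group stays on C3. Two bonds form, C3-C4 and O6-C9. C4-C9 drops to a single bond. C3-N7 is a triple bond on the left and a double bond on the right.

Keep your eye on these atoms as we go along the path from left to right. You need two conventions for the numbers: the level is B3LYP-D3(BJ)/def2-SVP in the gas phase, the energies are given in electronic energy and a barrier is counted from the complex of the two partners, unless something else is named. For the bonds, the charges are IAO charges and the bond orders are of Wiberg's kind, in the IAO basis.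

How far apart do C3 and C4 stand, and O6 and C9, near the start of the stretch? 3% into the stretch of the path in which the bonds change, the electronic energy at B3LYP-D3(BJ)/def2-SVP in the gas phase stands at 8.6 kcal/mol above the complex of the two partners; C3-C4 is 2.55 Å long (bond order 0.06), O6-C9 is 2.54 Å long (0.06).

Where does the transition state lie? The transition state comes at 35% of the stretch of the path in which the bonds change.

How high does the path climb there? The calculation finds a barrier of 15.7 kcal/mol in electronic energy above the complex of the two partners at B3LYP-D3(BJ)/def2-SVP in the gas phase. Beside it stands a barrier of 18.1 kcal/mol in electronic energy above the complex of the two partners at ωB97M-V/def2-TZVP//B3LYP-D3(BJ)/def2-SVP in the gas phase.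

Is this transition state early or late? Early or late is judged here by the bond orders: on average the two forming bonds have come 29% of their way at the transition state (early under 40%, late over 60%), which makes it early; the place on the way, in per cent of the stretch, is a second measure. The path has a single stage.

And where do C3 and C4, and O6 and C9, stand near the close of the stretch? 98% into the stretch of the path in which the bonds change, the electronic energy at B3LYP-D3(BJ)/def2-SVP in the gas phase stands at 28.9 kcal/mol below the complex of the two partners; C3-C4 is 1.55 Å long (bond order 0.97), O6-C9 is 1.62 Å long (0.86). Note that the point at 98% of that stretch is not the path's end: its energy stands 8.4 kcal/mol above the minimum at the product end of the path. The step has a reaction energy that comes to -37.3 kcal/mol in electronic energy between the minima at the two ends of the path at B3LYP-D3(BJ)/def2-SVP in the gas phase. This step's reaction energy is better taken from ωB97M-V/def2-TZVP, which on the same geometries gives -44.7 kcal/mol.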